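`[CH2:8]=[S+:1][O-:4].N#CC[C:3]#[CH:7]`

Take the ring of five atoms in which the bonds change: C8, S1 and O4 of `[CH2:8]=[S+:1][O-:4]`, with C3 and C7 of the partner `N#CC[C:3]#[CH:7]`. What has to be known before any energy is named? The drawn reaction comes in two versions, `[CH2:8]=[S+:1][O-:4].N#CC[C:3]#[CH:7]>>N#CC[C:3]1=[CH:7][O:4][S:1][CH2:8]1` for the cyanomethyl member and `[CH2:8]=[S+:1][O-:4].FC(F)(F)[C:3]#[CH:7]>>FC(F)(F)[C:3]1=[CH:7][O:4][S:1][CH2:8]1` for the trifluoromethyl member. In both, two bonds form, C8-C3 and O4-C7, and these close the ring. C8-S1 drops to a single bond, and C3-C7 is drawn triple in the partner and double in the product.

Where, then, is the one change? It is the group on C3, cyanomethyl in one reaction and trifluoromethyl in the other. C3 is itself a reacting atom, the one that takes on the new bond C8-C3, and its neighbour C7 takes on O4-C7. Everything else in the two drawings is identical.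

That leaves open questions. How high is each barrier? Does the group reach C8-C3, at its own atom, or O4-C7, one atom along, or both? Where does each step end?

A barrier needs a stated convention, and here the level is ωB97M-V/def2-TZVP//B3LYP-D3(BJ)/def2-SVP in the gas phase, energies are told in electronic energy and a barrier is measured from the separated molecules, save where something else is named. In the calculation, going from the trifluoromethyl member to the cyanomethyl member raises the barrier in electronic energy above the separated molecules at ωB97M-V/def2-TZVP//B3LYP-D3(BJ)/def2-SVP in the gas phase by 4.4 kcal/mol, from 17.8 kcal/mol to 22.2 kcal/mol.

One number of that kind tells nothing yet about the structures at the saddle points, and those have to be inspected member by member. How far has C8-C3 come at the atom that carries the group? How far has O4-C7 come, and how evenly do the two run? For this, bond orders are Wiberg bond orders in the IAO basis, at B3LYP-D3(BJ)/def2-SVP. Set side by side in the optimised structures, the two members are about the same in the mean share of their change in bond order that the two forming bonds have made, the share of its change in bond order that C8-C3 has made, the share of its change in bond order that O4-C7 has made and the synchronicity, all at the transition state. And where on the path do these saddle points stand? Here the calculation is plain: the transition state is early in both members.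

The end of the path is the next thing to check. For the two products, the reaction energy in electronic energy between the separate, relaxed molecules of the two sides at ωB97M-V/def2-TZVP//B3LYP-D3(BJ)/def2-SVP in the gas phase for the trifluoromethyl member, -60.1 kcal/mol, is lower than that for the cyanomethyl member, -54.1 kcal/mol.

A careful reader still wants to see the barriers from the method that supplied the geometries. With that method, the barrier in electronic energy above the separated molecules at B3LYP-D3(BJ)/def2-SVP in the gas phase for the trifluoromethyl member, 7.9 kcal/mol, is lower than that for the cyanomethyl member, 11.8 kcal/mol.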